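What has to happen to the bonds of `C=C(C)/[C:9](=[C:1](\[NH2:5])[CH3:4])[NH2:3]` for methane to leave? C4-C1 breaks, N3-H3 breaks, and C4-H3 forms. The methyl carbon C4 sits on C1, the hydrogen H3 sits on N3, and N3 is attached to C9, the neighbour of C1. As drawn, C9-C1 drops to a single bond, C9-N3 rises to a double bond and C1-N5 rises to a double bond. What is left behind is `[H]/[N:3]=[C:9](\C(=C)C)[C-:1]=[NH2+:5]`, drawn with a negative formal charge on C1 and a positive one on N5, beside `[CH4:4]`.

Which atoms take part at the saddle point? Of the six named atoms, five form a ring there: C1, C4, H3, N3 and C9. N5 stands outside it, and with it the changing bond C1-N5.

Before any number means anything, a sceptic asks what kind of number it is and where its structures come from. The saddle point and the minima on both sides were optimised at one level only, and every other level is a single point on those structures. As for the convention, energies are given in electronic energy at B3LYP-D3(BJ)/def2-SVP in the gas phase, unless something else is named, and a barrier is counted from the minimum at the reactant end of the path.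

How high is the climb at the geometry's own level? For this saddle point the calculation gives a barrier of 82.9 kcal/mol in electronic energy above the minimum at the reactant end of the path at B3LYP-D3(BJ)/def2-SVP in the gas phase. Where does the path end? The product side answers with a reaction energy in electronic energy between the minima at the two ends of the path at B3LYP-D3(BJ)/def2-SVP in the gas phase that comes to 43.4 kcal/mol.

What does the level without the D3(BJ) term say of the same structures? It yields a barrier of 82.3 kcal/mol in electronic energy above the minimum at the reactant end of the path at B3LYP/def2-SVP//B3LYP-D3(BJ)/def2-SVP in the gas phase. Set against the geometry's own level, in electronic energy in the gas phase, the change from B3LYP-D3(BJ)/def2-SVP to B3LYP/def2-SVP//B3LYP-D3(BJ)/def2-SVP moves the barrier, counted from the minimum at the reactant end of the path, by 0.6 kcal/mol, which counts as about the same. For the two ends of the path this level has a reaction energy in electronic energy between the minima at the two ends of the path at B3LYP/def2-SVP//B3LYP-D3(BJ)/def2-SVP in the gas phase that comes to 40.9 kcal/mol.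

And the remaining level? There the computed result is a barrier of 88.0 kcal/mol in electronic energy above the minimum at the reactant end of the path at ωB97M-V/def2-TZVP//B3LYP-D3(BJ)/def2-SVP in the gas phase. The ends of the path are separated by a reaction energy in electronic energy between the minima at the two ends of the path at ωB97M-V/def2-TZVP//B3LYP-D3(BJ)/def2-SVP in the gas phase that comes to 42.5 kcal/mol. How does its barrier stand against the starting value? Here, in electronic energy in the gas phase, the change from B3LYP-D3(BJ)/def2-SVP to ωB97M-V/def2-TZVP//B3LYP-D3(BJ)/def2-SVP raises the barrier, counted from the minimum at the reactant end of the path, by 5.1 kcal/mol.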